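Look at the groups on the reacting atoms in `Cl[C:9]#[N+:7][O-:4].C[C:6](c1ncco1)=[O:5]>>C[C@:6]1(c2ncco2)[O:4][N:7]=[C:9](Cl)[O:5]1`. The step drawn here, read from left to right, is a 1,3-dipolar cycloaddition of a nitrile oxide to a carbonyl group. What does each molecule bring? On the left you have a chain of C9, N7 and O4: a chlorine sits on C9, C9-N7 is drawn as a triple bond, N7 carries a formal positive charge and O4 a formal negative one. On the right you have a ketone: C6 has a double bond to O5, a methyl group, and an oxazole ring, attached through the ring carbon that stands between the ring nitrogen and the ring oxygen. And the product side? You find one molecule with no formal charges, built on a five-membered ring that runs C6, O4, N7, C9, O5 and back to C6. Which bonds are new? C9-O5 forms, and O4-C6 forms. Which are gone? Neither molecule loses an atom; C9-N7 drops to a double bond, and O5-C6 drops to a single bond. What stands at C6 now? You see four different partners, O4, O5, the methyl group and the oxazole ring, and the drawing gives this centre one configuration.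

A reaction energy is the difference between the separate, relaxed molecules of the two sides; all energies are electronic energies in the gas phase; both levels are run on one set of geometries, from B3LYP-D3(BJ)/def2-SVP. From B3LYP-D3(BJ)/def2-SVP to ωB97M-V/def2-TZVP this step's reaction energy goes from -35.7 kcal/mol to -44.8 kcal/mol: the reaction energy shifts by -9.1 kcal/mol. Within the class, over 73 counted steps, the shift has a median of -7.9 kcal/mol, eight of ten from -9.0 kcal/mol to -6.8 kcal/mol; this step is among those counted and lies under that span. For a further step of this class, take 7.9 kcal/mol off its reaction energy at B3LYP-D3(BJ)/def2-SVP to estimate the one at ωB97M-V/def2-TZVP, allowing 1.1 kcal/mol (how far that span reaches from its median); the margin tells how well the one level can stand in for the other in this class, not how accurate either is. Applied to this step, the rule turns -35.7 kcal/mol into -43.6 kcal/mol (less 7.9 kcal/mol); at ωB97M-V/def2-TZVP the calculation gives -44.8 kcal/mol; the two values lie 1.2 kcal/mol apart, outside the margin.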